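Given `C[C:3](c1c(F)c(F)c(F)c(F)c1F)=[CH2:10].C[C:7](=[O:2])[O:6][OH:8]>>C[C@:3]1(c2c(F)c(F)c(F)c(F)c2F)[CH2:10][O:8]1.C[C:7]([OH:2])=[O:6]`, which of C10-O8, C3-O8, H8-O2, O8-H8 and O8-O6 are made, and which are broken?

The step drawn here, read from left to right, is an epoxidation of an alkene by a peracid (the Prilezhaev reaction). C10-O8, C3-O8 and H8-O2 are new on the product side, while O8-H8 and O8-O6 are gone. Now let us meet the molecules. On the left stands the alkene `[CH2:10]=[C:3](C)c1c(F)c(F)c(F)c(F)c1F`, whose double bond joins C3 to C10. C10 is a methylene end with two hydrogens. C3 bears a methyl group and a pentafluorophenyl ring, a benzene ring with fluorine on each of its five free carbons. Beside it stands the peracid `C[C:7](=[O:2])[O:6][OH:8]`, peracetic acid. Its C7 carries a methyl group, a doubly bonded O2 and a singly bonded O6; O6 is tied to O8, and O8 carries H8. On the right stands the epoxide `C[C@:3]1(c2c(F)c(F)c(F)c(F)c2F)[CH2:10][O:8]1`, a three-membered ring of C3, C10 and O8, with C3 drawn as a stereocentre. Next to it stands acetic acid `C[C:7](=[O:6])[OH:2]`, in which C7 has a doubly bonded O6 and O2 carries the former H8. O8 passes from O6 to the two alkene carbons, and H8 passes from O8 to O2. C10-C3 drops to a single bond. O6-C7 rises to a double bond, and C7-O2 drops to a single bond.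

Reaction energies are differences between the separate, relaxed molecules of the two sides; the energies are electronic, in the gas phase; the geometries come from B3LYP-D3(BJ)/def2-SVP and stay the same at both levels. This step's reaction energy reads -52.7 kcal/mol at M06-2X/def2-TZVP and -49.9 kcal/mol at ωB97M-V/def2-TZVP, a shift of +2.8 kcal/mol. Over 503 counted steps of this class, the same change of level shifts the reaction energy by +3.1 kcal/mol in the median, by +2.5 kcal/mol to +3.8 kcal/mol in eight of ten; among those counted, this step lies inside that span. As to a further step of the class, add 3.1 kcal/mol to the value at M06-2X/def2-TZVP, and the result estimates its reaction energy at ωB97M-V/def2-TZVP; the margin is 0.7 kcal/mol, as far as that span reaches from the median; it is the shift's spread that the margin measures: how near either level comes to the true value is another matter. Worked on this step, -52.7 kcal/mol plus 3.1 kcal/mol makes -49.6 kcal/mol; the value computed at ωB97M-V/def2-TZVP is -49.9 kcal/mol; 0.3 kcal/mol apart, inside the margin.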